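Student: How high is the barrier when the hydrogen on the substituted ring carbon of this cyclopentadiene moves to the neighbouring ring carbon, and where does that hydrogen sit at the top?

Tutor: Let me begin with what the forecaster could see, and what not. It had the two drawn structures, the list of bonds that change, the level and the medium. It saw no energy, no distance and no bond order from the calculation. The reactant is `CC(=O)OC[C@H:6]1[CH:1]=[CH:7][CH:2]=[CH:3]1`. Its ring has five carbon atoms. C6 carries both H6 and the methylene arm that leads to the acetate ester group. The other four ring atoms, C1, C7, C2 and C3, carry the two drawn double bonds. The product is `CC(=O)OC[C:6]1=[CH:1][CH:7]=[CH:2][CH2:3]1`. Read the two drawings side by side. H6-C6 breaks. H6-C3 forms. C6-C1 rises to a double bond, and C7-C2 rises to a double bond as well. C1-C7 drops to a single bond, and C2-C3 drops to a single bond. C6 and C3 are direct neighbours in the ring, so the hydrogen moves between adjacent atoms while the double bonds move round the ring.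

Now the reasoning from the structures alone. The forecaster pictured the hydrogen bridging the two carbons in a cyclic array of six electrons. It reasoned that the ring already keeps the two carbons close, so the cost of reaching the bridged arrangement should stay small for a shift of this kind. The forecaster judged the ester group too remote to matter for the barrier, since a methylene group separates it from the ring. The forecaster thought the two sides would lie close in energy, so the hydrogen should be roughly shared between the two carbons at the top. On the distances, it expected the forming bond to be slightly longer than the breaking one.

Then the calculation, one thing after the other, geometry before energy. As to the course of the step, the path runs in one stage. At the start the hydrogen is bound to the substituted carbon, with an H6-C6 distance of 1.11 Å at the reactant end of the path. The optimised saddle point has an H6-C6 distance of 1.30 Å at the transition state. For this breaking bond, the forecast of 1.40 Å for H6-C6 is 0.10 Å longer than the calculated value and counts as a hit. On the other side of the bridging hydrogen we find an H6-C3 distance of 1.32 Å. The forecast of 1.43 Å for H6-C3 is 0.11 Å longer than the calculated value and counts as a hit. When the step is over, the new bond has settled at an H6-C3 distance of 1.11 Å at the product end of the path. The saddle point is marked by a single imaginary frequency of 1142i cm-1.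

Distances are one way to ask how far the hydrogen has gone; bond orders are another. A word on terms: by bond order is meant the Wiberg bond order in the IAO basis, by charge the IAO charge, at B3LYP-D3(BJ)/def2-SVP. The hydrogen keeps a bond order of 0.44 for H6-C6 at the transition state and has a bond order of 0.41 for H6-C3. Counted as progress, H6-C6 has made 51% of its change in bond order, and H6-C3 has made 45% of its change in bond order. Around the ring, the carbon skeleton shows a bond order of 1.33 for C6-C1 and a bond order of 1.44 for C7-C2. The other two changing ring bonds stand at a bond order of 1.47 for C1-C7 and a bond order of 1.38 for C2-C3. For the changing bonds as a set, the analysis arrives at a synchronicity of 0.93 at the transition state. For the hydrogen's two bonds alone, on average the two forming and breaking bonds stand at 48% of their change in bond order at the transition state. That brings us to the place of the saddle point on the path: the blind forecast that the transition state would be central holds: this is a central transition state.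

Your main question was the height, and for that we need a convention: unless something else is named, an energy here is an electronic energy at ωB97M-V/def2-TZVP on geometries from B3LYP-D3(BJ)/def2-SVP in the gas phase, and a barrier is counted from the reactant at its lowest located minimum. The end point of the step comes with a reaction energy in electronic energy between the separate, relaxed molecules of the two sides at ωB97M-V/def2-TZVP//B3LYP-D3(BJ)/def2-SVP in the gas phase that comes to -1.9 kcal/mol. A surrounding medium was tried too: going from the gas phase to the SMD (solvation model based on density) continuum model of toluene at B3LYP-D3(BJ)/def2-SVP, in electronic energy, moves the barrier, counted from the reactant at its lowest located minimum, by 0.5 kcal/mol, which counts as about the same. Likewise, going from the gas phase to the SMD (solvation model based on density) continuum model of acetonitrile at B3LYP-D3(BJ)/def2-SVP, in electronic energy, moves the barrier, counted from the reactant at its lowest located minimum, by 1.0 kcal/mol, which counts as about the same. Other functionals on the same geometries give a 22.8 kcal/mol barrier in electronic energy above the reactant at its lowest located minimum at PBE0-D3(BJ)/def2-TZVP//B3LYP-D3(BJ)/def2-SVP in the gas phase and a 24.4 kcal/mol barrier in electronic energy above the reactant at its lowest located minimum at M06-2X/6-311+G(d,p)//B3LYP-D3(BJ)/def2-SVP in the gas phase. The climb from the reactant to the bridged hydrogen comes out as a 25.0 kcal/mol barrier in electronic energy above the reactant at its lowest located minimum at ωB97M-V/def2-TZVP//B3LYP-D3(BJ)/def2-SVP in the gas phase. Against that number, the blind forecast of 26.0 kcal/mol for the barrier in electronic energy above the reactant at its lowest located minimum at ωB97M-V/def2-TZVP//B3LYP-D3(BJ)/def2-SVP in the gas phase lies 1.0 kcal/mol over the calculated value and counts as a hit.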